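What has to happen to the bonds in `CC[C:1]#[N+:4][CH-:8]/[CH:7]=[CH:10]\[CH3:3]>>CC/[CH:1]=[N:4]/[CH:8]=[CH:7]\[CH:10]=[CH2:3]`?

H3-C1 has to form and H3-C3 has to break. The step drawn here, read from left to right, is a [1,6] shift of hydrogen from a methyl group, cis to the dipole on the far carbon of the vinyl group, to the nitrile carbon of a C-vinyl nitrile ylide, giving a 2-azatriene. In the reactant, C1 carries the ethyl group and no hydrogen, and it is drawn with a triple bond to N4, which bears the formal plus charge. N4 is bonded to C8, a carbon with one hydrogen and the formal minus charge. C8 is joined by a single bond to C7, C7 by a double bond to C10, and C10 to the methyl carbon C3, which holds H3 and two further hydrogens. In the product, C7-C8 rises to a double bond, C3-C10 rises to a double bond and C10-C7 drops to a single bond; C1 now bears the former H3 and a double bond to N4, C3 is a methylene end, and both formal charges are gone.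

Both barriers start from the reactant at its lowest located minimum; B3LYP-D3(BJ)/def2-SVP, gas phase, is the level of geometries, harmonic frequencies and energies alike; in this class one molecule passes through the saddle point. Zero-point energy is what a molecule's vibrations keep at absolute zero; a barrier takes in its change from starting point to saddle point. On this step a correction of -2.1 kcal/mol links the electronic barrier, 12.6 kcal/mol, to the barrier with zero-point energy, 10.5 kcal/mol. The class is counted over 166 steps: their median correction is -2.2 kcal/mol, and four in five of them fall between -2.5 kcal/mol and -2.0 kcal/mol; the step told here lies inside that range. To estimate a further step of this class, take 2.2 kcal/mol off its electronic barrier and expect to be within 0.3 kcal/mol, as for at least four in five counted steps. Here: 12.6 kcal/mol less 2.2 kcal/mol leaves 10.4 kcal/mol, against 10.5 kcal/mol computed: 0.1 kcal/mol apart, inside the margin.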